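Student: What does it take to get from these two molecules to the product here?

Tutor: How close must the reacting atoms come, and what does that approach cost? Start from the drawing: `C[C:1]#[N+:9][N-:6]c1ccccc1.[CH2:3]=[O:2]>>C[C:1]1=[N:9][N:6](c2ccccc2)[CH2:3][O:2]1`. As drawn, from left to right, this step is a 1,3-dipolar cycloaddition of a nitrile imine to a carbonyl group. Partner A is `C[C:1]#[N+:9][N-:6]c1ccccc1`, which bears C1, N6 and N9, and partner B is `[CH2:3]=[O:2]`, which bears O2 and C3.

Now read the structures. In partner A, C1 bears a methyl group and is drawn with a triple bond to N9, which carries a formal plus charge. N9 is joined to N6, which carries a formal minus charge and a phenyl group. In partner B, C3 is drawn with a double bond to O2. Two bonds form: C1-O2 and N6-C3. O2-C3 drops to a single bond, and C1-N9 is drawn double in the product. The product holds a ring of five atoms: C1, N9, N6, C3 and O2.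

Does all this happen in one go, or is there an intermediate on the way? Along the path the bonds change in one stage. So how close do the atoms come? The reacting atoms form a ring of five atoms at the top of the path, with 2.16 Å for C1-O2 and 2.15 Å for N6-C3 at the transition state. Beside these stand C1-O2 at 1.37 Å at the product end of the path and N6-C3 at 1.46 Å.

How far have the bonds changed at that point? By bond order is meant the Wiberg bond order in the IAO basis, at B3LYP-D3(BJ)/def2-SVP. The bond order of N6-C3 at the transition state, 0.32, is larger than that of C1-O2, 0.20. The bonds that give up order show a bond order of 2.21 for C1-N9 at the transition state and a bond order of 1.65 for O2-C3. Where, then, does the saddle point lie between the two ends? The transition state is early.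

Now the cost. What follows is free energy (harmonic, 1 atm) at ωB97M-V/def2-TZVP on geometries from B3LYP-D3(BJ)/def2-SVP in the gas phase, with each barrier counted from the complex of the two partners, wherever nothing else is named. Which partner pays for bending into shape? The electronic distortion energy of partner B at B3LYP-D3(BJ)/def2-SVP in the gas phase, 3.7 kcal/mol, is smaller than that of partner A, 13.6 kcal/mol. Against that stands an electronic interaction energy of -20.0 kcal/mol between the two distorted partners at the transition state at B3LYP-D3(BJ)/def2-SVP in the gas phase. Which pair of frontier orbitals lies closer? The gap from the HOMO of partner B to the LUMO of partner A at B3LYP-D3(BJ)/def2-SVP, 6.4 eV, is larger than the gap from the HOMO of partner A to the LUMO of partner B at B3LYP-D3(BJ)/def2-SVP, 4.1 eV.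

How high is the climb? The calculation gives an 8.9 kcal/mol barrier above the complex of the two partners, in free energy (harmonic, 1 atm) at ωB97M-V/def2-TZVP//B3LYP-D3(BJ)/def2-SVP in the gas phase. And where does the step end? The path closes with a reaction energy that comes to -46.4 kcal/mol between the minima at the two ends of the path, in free energy (harmonic, 1 atm) at ωB97M-V/def2-TZVP//B3LYP-D3(BJ)/def2-SVP in the gas phase.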